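`O=c1c2c(ccc(O)c2)[o:1][c:5]([C:7]([NH:4][c:3]2ccc(Cl)c[cH:8]2)=[O:6])[cH:2]1`

A benzene ring bearing a hydroxy group shares one edge with a pyranone ring, whose ring oxygen O1 is bonded to C5. C5 carries an amide: C7 holds the carbonyl oxygen O6 and is bonded to N4, and N4 holds H4 and, through C3, a second benzene ring with chlorine opposite C3. The molecule is drawn here: `O=c1c2c(ccc(O)c2)[o:1][c:5]([C:7]([NH:4][c:3]2ccc(Cl)c[cH:8]2)=[O:6])[cH:2]1`. No bond forms or breaks: this is a rotation about the carbon-nitrogen bond in an N-aryl amide. The moving part is C7-N4, with the pyranone ring and O6 on its carbon end, and H4 and the chlorophenyl ring on its nitrogen end. As the bond turns, C5 and O6 stay with C7, while C3 and H4 sweep round N4.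

The drawing leaves several matters open. Which group on N4 lies on the side of O6 at each end of the turn? What becomes of the length of C7-N4 at the top, and do the bonds at N4 stay in one plane there? Does H4 stay near O1 once it swings away? Do the ring on N4 and the pyranone ring remain in the amide plane, or do they turn as well? How far apart do the minima lie, and what does the crossing cost?

Both energies and geometries come from OrbMol v2 (a neural network potential). The side of O6 is held by C3 in the starting form and by H4 in the final form. The torsion angle O6-C7-N4-H4 runs from about 180° through 70° at the top of the barrier to about 5°. In the starting form the dihedral angle O6-C7-N4-C3 is about 0°, at the top of the barrier -62°, in the final form about -165°. At the top of the barrier both groups on N4 lean toward O6, one on each face of the carbonyl plane. C7-N4 measures 1.43 Å at the top of the barrier, against 1.36 Å in the starting form and 1.37 Å in the final form. In the starting form the sum of the three bond angles at N4 is 360°, at the top of the barrier about 340°, in the final form 359°. H4···O1 reads 3.3 Å at the top of the barrier, against 2.1 Å in the starting form and 3.7 Å in the final form. The outer bonds to the rings then come into view. The group joined through N4-C3 turns as well: in the starting form the departure from flat about N4-C3 is about 5°, at the top of the barrier about 35°, in the final form about 40°. The departure from flat about C7-C5 is about 0° in the starting form, about 5° at the top of the barrier and about 35° in the final form. OrbMol v2 was trained to match ωB97M-V with def2-TZVPD. C7-C5 moves from 1.51 Å in the starting form to 1.50 Å at the top of the barrier and to 1.51 Å in the final form. The measure is gas-phase electronic energy, from the starting minimum. Crossing from the starting form takes a barrier of 19.5 kcal/mol. One initial conformer stands behind the barrier. The second minimum sits 4.8 kcal/mol above the first, which leaves a barrier of 14.7 kcal/mol for the way back. Only one of the two paths over the top was followed.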